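The drawn step, for later me: `NC(=O)[CH:8]=[CH2:2].N=[C:1]=[NH:5]>>NC(=O)[C:8]#[CH:2].[H]/N=[CH:1]/[NH2:5]`. On the left, C8 carries the amide group and one hydrogen, H8. Its double-bond partner C2 carries H2 and one further hydrogen that stays where it is, and the amide group sits next to C2 through C8. In the other molecule, C1 stands between two nitrogens and carries no hydrogen, while N5 is one of those nitrogens and carries one hydrogen of its own.

Reading across the arrow, the two hydrogens change partners in the same step. C8-H8 breaks and C1-H8 forms. C2-H2 breaks and N5-H2 forms. C8-C2 is drawn double on the left and triple on the right, and N5-C1 drops to a single bond. At the saddle point the reacting atoms form a ring of six atoms.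

The saddle point and the minima on both sides were optimised at B3LYP-D3(BJ)/def2-SVP, and every other level here is a single point on those geometries. What is open: how high does this saddle point stand above the two separated molecules? What does a change of level do to that number, and by how much for each level? What separates the two sides of the step?

One convention for these notes: what follows is electronic energy at B3LYP-D3(BJ)/def2-SVP in the gas phase wherever nothing else is named, with each barrier counted from the separated molecules.

Shifts come ahead of the barriers themselves. Set against B3LYP-D3(BJ)/def2-SVP, B3LYP/def2-SVP//B3LYP-D3(BJ)/def2-SVP raises the barrier, counted from the separated molecules, by 4.4 kcal/mol, both in electronic energy in the gas phase. For the other level, set against B3LYP-D3(BJ)/def2-SVP, ωB97M-V/def2-TZVP//B3LYP-D3(BJ)/def2-SVP raises the barrier, counted from the separated molecules, by 10.7 kcal/mol, both in electronic energy in the gas phase.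

Now the barriers, opening with the geometry's own level and keeping that order. The starting figure comes out as a 63.1 kcal/mol barrier in electronic energy above the separated molecules at B3LYP-D3(BJ)/def2-SVP in the gas phase. Next comes a 67.5 kcal/mol barrier in electronic energy above the separated molecules at B3LYP/def2-SVP//B3LYP-D3(BJ)/def2-SVP in the gas phase. Last in the order the calculation has a 73.8 kcal/mol barrier in electronic energy above the separated molecules at ωB97M-V/def2-TZVP//B3LYP-D3(BJ)/def2-SVP in the gas phase.

Now the two sides of the drawn step, each taken as separate molecules, with the levels in the same order. The starting figure here is a reaction energy of 25.6 kcal/mol in electronic energy between the separate, relaxed molecules of the two sides at B3LYP-D3(BJ)/def2-SVP in the gas phase. Next comes a reaction energy of 25.1 kcal/mol in electronic energy between the separate, relaxed molecules of the two sides at B3LYP/def2-SVP//B3LYP-D3(BJ)/def2-SVP in the gas phase. Last in the order stands a reaction energy of 22.7 kcal/mol in electronic energy between the separate, relaxed molecules of the two sides at ωB97M-V/def2-TZVP//B3LYP-D3(BJ)/def2-SVP in the gas phase.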